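`C[C:3](=O)[C:1](=[O:4])[NH:8][OH:7]`

I start with the ring. At the saddle point the reacting atoms form a ring of five: C3, C1, N8, O7 and H7. I trace it on the starting molecule `C[C:3](=O)[C:1](=[O:4])[NH:8][OH:7]`. C3 is the ketone carbon and carries the methyl group. C1 is the amide carbon next to it and bears O4. N8 sits on C1, O7 sits on N8, and H7 sits on O7. That chain brings H7 round to C3.

Now the bonds. O7-H7 breaks. C3-H7 forms. C1-C3 breaks. I write the whole step down: `C[C:3](=O)[C:1](=[O:4])[NH:8][OH:7]>>C[CH:3]=O.[O+:4]#[C:1][NH:8][O-:7]`. One fragment is `C[CH:3]=O`, with the former H7 now on the carbonyl carbon C3. The other is `[O+:4]#[C:1][NH:8][O-:7]`, drawn with a positive formal charge on O4 and a negative one on O7. One molecule has become two.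

The geometries come next. The saddle point and the minima on both sides of it were optimised at B3LYP-D3(BJ)/def2-SVP in the gas phase. Every other level is a single point on those structures. I have three other levels to go through.

My questions are these. What does each of the three do to the barrier, set against the geometry's own level? And how high is the barrier at each?

I fix the convention before any energy: barriers are counted from the minimum at the reactant end of the path; unless something else is named they are given in electronic energy, in the gas phase, at B3LYP-D3(BJ)/def2-SVP.

Shifts come before barriers. I take the same name without the dispersion term as the opening case: set against B3LYP-D3(BJ)/def2-SVP, B3LYP/def2-SVP//B3LYP-D3(BJ)/def2-SVP moves the barrier, counted from the minimum at the reactant end of the path, by 0.0 kcal/mol, which counts as about the same, both in electronic energy in the gas phase. I commit to that and move on.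

Next I change both the name and the basis set. Set against B3LYP-D3(BJ)/def2-SVP, M06-2X/def2-TZVP//B3LYP-D3(BJ)/def2-SVP raises the barrier, counted from the minimum at the reactant end of the path, by 4.4 kcal/mol, both in electronic energy in the gas phase. I note it and go on.

One level is left, with the same basis set as the one just taken. Set against B3LYP-D3(BJ)/def2-SVP, ωB97M-V/def2-TZVP//B3LYP-D3(BJ)/def2-SVP raises the barrier, counted from the minimum at the reactant end of the path, by 2.6 kcal/mol, both in electronic energy in the gas phase.

Now the barriers themselves, in the same order of levels. For this hydrogen transfer with cleavage of C1-C3, the barrier in electronic energy above the minimum at the reactant end of the path in the gas phase, always with the saddle point and the minima on both sides as optimised at B3LYP-D3(BJ)/def2-SVP, comes to 72.7 kcal/mol at B3LYP-D3(BJ)/def2-SVP, 72.7 kcal/mol at B3LYP/def2-SVP, 77.2 kcal/mol at M06-2X/def2-TZVP and 75.3 kcal/mol at ωB97M-V/def2-TZVP.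

The reaction energies get a paragraph of their own. How does the pair of fragments stand against the starting molecule? At the geometry's own level the calculation finds a reaction energy of 54.9 kcal/mol in electronic energy between the minima at the two ends of the path at B3LYP-D3(BJ)/def2-SVP in the gas phase. With the dispersion term left out I get a reaction energy of 52.9 kcal/mol in electronic energy between the minima at the two ends of the path at B3LYP/def2-SVP//B3LYP-D3(BJ)/def2-SVP in the gas phase. The third level in my order yields a reaction energy of 53.1 kcal/mol in electronic energy between the minima at the two ends of the path at M06-2X/def2-TZVP//B3LYP-D3(BJ)/def2-SVP in the gas phase. The fourth level closes the row with a reaction energy of 52.7 kcal/mol in electronic energy between the minima at the two ends of the path at ωB97M-V/def2-TZVP//B3LYP-D3(BJ)/def2-SVP in the gas phase.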